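Which groups sit on or next to the reacting atoms of `N#CC[C:7]1=[CH:8][CH2:2][S:5](=O)(=O)[CH2:1]1`? The ring has five members: C1, C7, C8, C2 and S5. The sulfur S5 carries two oxo groups and stands between two methylene carbons, C1 and C2. C7 is joined to C1 and bears the cyanomethyl group, whose cyano group lies one methylene away from the ring. C8 carries a hydrogen and is joined to C2. The drawn ring double bond runs between C7 and C8.

Which bonds must change? C2-S5 breaks and C1-S5 breaks. C2-C8 rises to a double bond, C7-C1 rises to a double bond, and C8-C7 drops to a single bond. What leaves the ring is `O=S=O`, and what stays behind is the diene `C=CC(=C)CC#N`.

What would one expect from these structures alone? The forecaster reasoned that six electrons would move in a closed loop, and it expected a single stage with no intermediate. It reasoned that C1 would gain allylic character as C1-S5 stretched, and that the alkyl substituent on C7 should stabilise that developing fragment; the second premise is probably mistaken, since C7 is the middle carbon of that allyl unit, where such a group gives little stabilisation. C1-S5 was therefore expected to run slightly ahead of C2-S5. The forecaster assumed that the step would be endothermic in electronic energy, and it concluded that the transition state should be late. The remote cyano group was expected to change the barrier only marginally, and the forecaster judged that the barrier would be that of a step needing heat.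

Now the calculation, and first the terms on which its numbers stand. Throughout, the level is B3LYP-D3(BJ)/def2-SVP in the gas phase and the energies are given in electronic energy, unless something else is named; a barrier is counted from the minimum at the reactant end of the path. Likewise, bond orders are Wiberg bond orders in the IAO basis and charges are IAO charges.

How many stages does the path have? The blind forecast that the path would run in one stage holds: the path runs in one stage.

What is there to look at on the climb? The two bonds to S5 are the ones to watch, and at 24% of the stretch of the path in which the bonds change the electronic energy at B3LYP-D3(BJ)/def2-SVP in the gas phase is 13.8 kcal/mol above the minimum at the reactant end of the path, with C2-S5 at 2.14 Å (bond order 0.54), C1-S5 at 1.96 Å (0.64).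

Where does the transition state lie? The transition state comes at 49% of the stretch of the path in which the bonds change. The blind forecast that the transition state would be late does not hold: judged by how far the bond changes have come, the transition state is central.

How high is that pass? The calculation puts the climb to the transition state at a 19.8 kcal/mol barrier in electronic energy above the minimum at the reactant end of the path at B3LYP-D3(BJ)/def2-SVP in the gas phase. Beside it stands a 33.9 kcal/mol barrier in electronic energy above the minimum at the reactant end of the path at ωB97M-V/def2-TZVP//B3LYP-D3(BJ)/def2-SVP in the gas phase. On the height of the climb, the blind forecast of 35.0 kcal/mol for the barrier in electronic energy above the minimum at the reactant end of the path at B3LYP-D3(BJ)/def2-SVP in the gas phase was 15.2 kcal/mol too high.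

Do the two bonds to sulfur change together or one after the other? C2-S5 reaches half of its change at 41% of the stretch of the path in which the bonds change, and C1-S5 reaches half of its change at 51% of that stretch. As for the sequence, the blind forecast that C1-S5 would change before C2-S5 along the path has the numbers leaning against it: they put C2-S5 ahead, though not by enough on every measure for a firm call.

And toward the product end of the path, what remains of the two bonds to S5? At 97% of the stretch of the path in which the bonds change the electronic energy at B3LYP-D3(BJ)/def2-SVP in the gas phase is 8.1 kcal/mol above the minimum at the reactant end of the path, with C2-S5 at 2.91 Å (bond order 0.04), C1-S5 at 2.73 Å (0.08).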